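We put `C=[C:8]([CH:7]=[O:4])[CH:1](C)N.C[OH:2]>>C=[C:8]([O:2]C)[CH:7]([OH:4])[CH:1](C)N` on the left of the board as the first reaction and `N=[C:14](N)[NH2:13].C/[CH:12]=[CH:10]\O>>[H]/N=[C:14](/N)[CH:10](O)[CH:12](C)[NH2:13]` on the right as the second reaction. Both drawings carry labels on the heavy atoms that take part, and we can read each one atom by atom.

We take the left-hand drawing now. The aldehyde partner is `C=[C:8]([CH:7]=[O:4])[CH:1](C)N`, and its aldehyde carbon C7 has a double bond to O4. C7 hangs on C8, which also carries a terminal methylene through a double bond. The third substituent on C8 is C1, a carbon bearing a methyl group and an amino group. Its partner is methanol, `C[OH:2]`, and the bond that concerns us there is O2-H2, the hydroxyl bond.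

Let us walk through the changes. The C1-C8 bond breaks and the C7-C1 bond forms, so the carbon with the methyl and amino groups moves over by one position, from C8 onto the aldehyde carbon. The C8-O2 bond forms, which puts the methanol oxygen on the carbon that C1 has left. The O2-H2 bond breaks and the O4-H2 bond forms, so the hydroxyl hydrogen of methanol ends up on the aldehyde oxygen. C7-O4 drops to a single bond. We count three bonds that form and two that break, and the reacting atoms form a ring of six atoms at the transition state. The end of the arrow is `C=[C:8]([O:2]C)[CH:7]([OH:4])[CH:1](C)N`. C8 still holds its methylene and now bears a methoxy group, which makes an enol ether, and C7 has become a secondary alcohol carbon. Neither the methoxy group on the alkene nor that alcohol was there at the start.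

All barriers here stand at ωB97M-V/def2-TZVP on geometries from B3LYP-D3(BJ)/def2-SVP in the gas phase; each barrier is counted from the separated molecules. Zero-point and thermal terms come from a frequency calculation at B3LYP-D3(BJ)/def2-SVP, at 298.15 K. The barrier of the first reaction, kind by kind, in kcal/mol: 74.3 (electronic energy), 72.6 (with zero-point energy), 72.3 (enthalpy), 83.4 (free energy, harmonic, 1 atm), 82.1 (free energy, low modes after Grimme, 1 M).

On the right of the board stands guanidine, `N=[C:14](N)[NH2:13]`. Its central carbon C14 carries three nitrogens, and N13 is one of its amino nitrogens. The partner is an enol, `C/[CH:12]=[CH:10]\O`: C10 bears the hydroxyl group, C12 bears the methyl group, and a double bond joins the two carbons.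

Here the C14-N13 bond breaks. The C12-N13 bond forms, so the amino nitrogen moves from the guanidine carbon onto the methyl-bearing carbon of the enol. The C10-C14 bond forms as well, which puts the hydroxyl-bearing carbon on C14 in place of that nitrogen. C10-C12 drops to a single bond. We count two bonds that form and one that breaks, and the reacting atoms form a ring of four atoms at the transition state. The end of this arrow is `[H]/N=[C:14](/N)[CH:10](O)[CH:12](C)[NH2:13]`. C14 now holds two nitrogens and a carbon, an amidine carbon, and C10 and C12 are joined by a single bond.

The second reaction's barrier in kcal/mol: electronic energy 69.4; with zero-point energy 69.6; enthalpy 68.6; free energy (harmonic, 1 atm) 82.5; free energy (low modes after Grimme, 1 M) 80.9.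

At 298.15 K a move of the standard state from 1 atm to 1 M takes 1.9 kcal/mol (RT ln 24.46) off both free-energy barriers: two molecules become one saddle point in each reaction. The low modes' treatment after Grimme moves the first reaction's barrier by about +0.7 and the second's by about +0.3 kcal/mol in the last step, apart from the standard state.

Back at the board, we look at what the two products have in common. Each ends with a carbon bearing a hydroxyl group, bonded to a carbon bearing a methyl group and an amino group. In the left-hand product those carbons are C7 and C1. In the right-hand product they are C10 and C12. Each drawing also gains a new carbon-carbon bond. The differences are plain too. The left-hand drawing keeps its terminal methylene double bond from start to end and gains an ether oxygen beside it. The right-hand drawing keeps a carbon-nitrogen double bond at C14. On the left, a hydrogen travels from O2 to O4. On the right, every bond that changes runs between carbon and carbon or between carbon and nitrogen.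

On the board, one or more of the bonds that form or break in the first reaction end at a hydrogen atom, in the second reaction none does; both start from two molecules and end as one; the two are paired because their electronic barriers lie within 5.0 kcal/mol, their heavy atoms within three, they share no molecule and are not of one class. In electronic energy the first reaction's barrier is the higher by 4.9 kcal/mol, in free energy (low modes after Grimme, 1 M) by 1.2 kcal/mol: the gap has shrunk by 3.7 kcal/mol. Step by step, the first reaction's barrier less the second's changes by -1.9 with zero-point energy, by +0.7 on the way to enthalpy, by -2.8 on the way to free energy and by +0.3 kcal/mol in the last step; a plus raises the first reaction's barrier against the second's. The largest of the four parts is that of the step to free energy; that step leads in 42 of every 100 pairs of this kind (a hydrogen at the changing bonds in one reaction alone; both from two molecules to one) chosen as this one is, computed alike, in which one step leads at all; the parts of the step to free energy and of the step to enthalpy have opposite signs. From enthalpy to free energy (harmonic, 1 atm) the second reaction's barrier shifts by +13.9 and the first reaction's by +11.1 kcal/mol; 2.8 kcal/mol lies between the two steps, and the higher one is the second reaction's. Of the first reaction's step of +11.1 kcal/mol from enthalpy to free energy (harmonic, 1 atm), translation gives +10.6, rotation +5.1, the vibrations -4.6 kcal/mol. The second reaction: translation +10.7, rotation +5.9, vibrations -2.7 kcal/mol: together the step of +13.9 kcal/mol from enthalpy to free energy (harmonic, 1 atm). The gap between the two steps comes from the vibrations, 1.9 kcal/mol, and, the same way, from the motion of whole molecules (translation and rotation), 0.9 kcal/mol; in 17 of 100 pairs of this kind in which this step leads the larger of the two differences comes from the vibrations. The zero-point step is the lower where a hydrogen is among the atoms whose bonds form or break, as in 67 of 100 pairs of this kind; here every pair of the kind is counted, whichever step leads, and only the two zero-point steps are compared.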